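The ring of atoms in which the bonds change can be traced on the drawn step: `C[Si](C)(C)[C:7]1=[CH:9]C[CH:1]=[CH:2]1.FC[CH:3]=[O:5]>>C[Si](C)(C)[C:7]1=[CH:2][C@H:1]2C[C@@H:9]1[C@H:3](CF)[O:5]2`. At the saddle point the reacting atoms C9, C7, C2, C1, O5 and C3 form a ring of six atoms, and its shape is exo.

The step drawn here, read from left to right, is a hetero-Diels-Alder reaction of a diene with a heterodienophile.

Which bonds must change? In the five-membered carbon ring of `C[Si](C)(C)[C:7]1=[CH:9]C[CH:1]=[CH:2]1`, C7 carries the trimethylsilyl group, and a methylene carbon links C9 to C1. In `[O:5]=[CH:3]CF`, the carbonyl carbon C3 carries the fluoromethyl group and is double-bonded to O5. C9-C3 forms, and C1-O5 forms. C9-C7 drops to a single bond, C2-C1 drops to a single bond, and C3-O5 drops to a single bond. C7-C2 rises to a double bond. The methylene carbon stays bonded to C1 and C9, and it stands as the bridge of the bicyclic product `C[Si](C)(C)C1=C[C@H]2C[C@@H]1[C@H](CF)O2`.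

Where do the geometries come from? The saddle point and the minima on both sides were optimised at B3LYP-D3(BJ)/def2-SVP. Every other level below is a single point on those geometries.

How high is the barrier at each level, and how far does each value lie from the one at the level of the geometries? The level of the geometries comes to begin with. The level is B3LYP-D3(BJ)/def2-SVP in the gas phase, the energies are given in electronic energy and a barrier is counted from the separated molecules, unless something else is named. The calculation gives the step a barrier of 11.9 kcal/mol at B3LYP-D3(BJ)/def2-SVP in the gas phase, in electronic energy, above the separated molecules. The step as a whole comes with a -15.2 kcal/mol reaction energy at B3LYP-D3(BJ)/def2-SVP in the gas phase, in electronic energy, between the separate, relaxed molecules of the two sides.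

What does a single point at B3LYP/6-31G(d) give? For the saddle point it yields a barrier of 19.1 kcal/mol at B3LYP/6-31G(d)//B3LYP-D3(BJ)/def2-SVP in the gas phase, in electronic energy, above the separated molecules. For the two sides of the step it yields a -8.7 kcal/mol reaction energy at B3LYP/6-31G(d)//B3LYP-D3(BJ)/def2-SVP in the gas phase, in electronic energy, between the separate, relaxed molecules of the two sides. From B3LYP-D3(BJ)/def2-SVP to B3LYP/6-31G(d)//B3LYP-D3(BJ)/def2-SVP the barrier, counted from the separated molecules, rises by 7.2 kcal/mol; both barriers are in electronic energy in the gas phase.

With the basis set kept, what does M06-2X/6-31G(d) give? The saddle point now comes with a barrier of 13.6 kcal/mol at M06-2X/6-31G(d)//B3LYP-D3(BJ)/def2-SVP in the gas phase, in electronic energy, above the separated molecules. The two sides of the step come with a -21.7 kcal/mol reaction energy at M06-2X/6-31G(d)//B3LYP-D3(BJ)/def2-SVP in the gas phase, in electronic energy, between the separate, relaxed molecules of the two sides. From B3LYP-D3(BJ)/def2-SVP to M06-2X/6-31G(d)//B3LYP-D3(BJ)/def2-SVP the barrier, counted from the separated molecules, rises by 1.7 kcal/mol; both barriers are in electronic energy in the gas phase.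

And with the basis set changed, what does M06-2X/def2-TZVP give? This single point assigns the saddle point a barrier of 18.0 kcal/mol at M06-2X/def2-TZVP//B3LYP-D3(BJ)/def2-SVP in the gas phase, in electronic energy, above the separated molecules. It assigns the two sides of the step a -15.8 kcal/mol reaction energy at M06-2X/def2-TZVP//B3LYP-D3(BJ)/def2-SVP in the gas phase, in electronic energy, between the separate, relaxed molecules of the two sides. From B3LYP-D3(BJ)/def2-SVP to M06-2X/def2-TZVP//B3LYP-D3(BJ)/def2-SVP the barrier, counted from the separated molecules, rises by 6.1 kcal/mol; both barriers are in electronic energy in the gas phase.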